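Start with what sits on the reacting atoms in `CO[C:2]([O:4][CH2:1][C:8](c1ccc([N+](=O)[O-])cc1)=[CH2:5])=[S:9]>>CO[C:2](=[O:4])[S:9][CH2:5][C:8](c1ccc([N+](=O)[O-])cc1)=[CH2:1]`. On the left, the starting thiono compound `[CH2:5]=[C:8]([CH2:1][O:4][C:2](=[S:9])OC)c1ccc([N+](=O)[O-])cc1`, C2 carries three heteroatoms: the sulfur S9 by a double bond, the oxygen O4 by a single bond, and the oxygen of a methoxy group by a single bond. O4 links C2 to C1, a methylene carbon. C1 is bonded to C8, and C8 is joined by a double bond to C5, a methylene end with two hydrogens. So the chain C1, C8, C5 has its one substituent other than hydrogen on its middle carbon. That substituent on C8 is a benzene ring, bonded through one ring carbon, with a nitro group in the para position. C1 and C5 bear hydrogens and nothing else beyond their bonds in the chain. The methoxy group stands on C2 and the nitro-bearing ring on C8 at both ends of the step, and both groups are drawn unchanged.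

The step drawn here, read from left to right, is a concerted [3,3] rearrangement of an O-allylic thiono compound to the S-allylic thiolo compound.

Reading across the arrow to the product `[CH2:1]=[C:8]([CH2:5][S:9][C:2](=[O:4])OC)c1ccc([N+](=O)[O-])cc1`, the sulfur has moved to the far end of the chain. S9-C5 forms, a new carbon-sulfur single bond. O4-C1 breaks, and the oxygen is lost from that methylene carbon. At C2, S9-C2 drops to a single bond and C2-O4 rises to a double bond, so this carbon has traded a doubly bonded sulfur for a doubly bonded oxygen. Along the chain, C8-C5 drops to a single bond and C1-C8 rises to a double bond, so the carbon-carbon double bond has shifted across C8. The two methylene carbons have swapped roles: C1 is the methylene end of the product, and C5 is the methylene carbon attached to sulfur. All of this happens in the same step. The atoms S9, C2, O4, C1, C8 and C5 form a ring of six atoms at the saddle point, in a chair shape: they lie roughly as in the chair form of cyclohexane. In the product, C2 carries the methoxy group, O4 by a double bond and S9 by a single bond, and S9 links C2 to C5.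

Energies are electronic, at B3LYP-D3(BJ)/def2-SVP in the gas phase, counted from the minimum at the reactant end of the path; how far a bond has come means the share made of its change in Wiberg bond order between the path's two ends. 26.3 kcal/mol is the barrier, -10.2 kcal/mol the reaction energy. The saddle point in numbers: S9-C5 2.53 Å (bond order 0.33) and O4-C1 1.86 Å (bond order 0.45). On the mean the two forming and breaking bonds have come 42% of their way at the saddle point; the 205 steps of its class computed alike show a median of 42%, eight of ten between 40% and 44%: this step lies inside that span. Of these steps the half with a reaction energy of -11.7 kcal/mol or under has its saddle points at a median of 41%, the other half at 43%: 2 points apart, the more downhill half the less far along, but step by step the tie is weak (a correlation of +0.47 between reaction energy and progress; under +0.50): in this class the two halves do not part clearly; this step is of the less downhill half. Its class beside two others computed alike, in the order of their median reaction energies; each gives that median and the median of how far the bonds have come at the saddle points: an addition of a singlet carbene to an alkyne (a cyclopropene forms), 207 steps: -55.8 kcal/mol, 27%; this step's class, 205 steps: -11.7 kcal/mol, 42%; a Chugaev elimination, 110 steps: +5.0 kcal/mol, 46%. Over the steps of this step's class the bond in S9-C5's place is the further along at the saddle point in 0 of every 100, the one in O4-C1's place in 77; in 23 the two are level or no call can be made; for this step no call can be made. A next step of this step's class has 2 points to allow for around the class's median: eight of ten or more of its steps keep within that.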